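The bonds to be made and broken stand in the drawn reaction `FC(F)[CH2:4][OH:1].CC(C)[C:6](C)=[O:3]>>FC(F)[CH:4]=[O:1].CC(C)[C@@H:6](C)[OH:3]`: H4-C6 and H1-O3 form; H4-C4 and O1-H1 break. The step drawn here, read from left to right, is an uncatalysed transfer of two hydrogens from an alcohol to a carbonyl group.

What happens around the heavy atoms as drawn? On the left, C4 carries O1, H4 and a difluoromethyl group, and O1 carries H1. C6 carries O3, a methyl group and an isopropyl group. H4 moves from C4 to C6, and H1 moves from O1 to O3. C4-O1 rises to a double bond, and C6-O3 drops to a single bond. The right side of the reaction holds the aldehyde `O=CC(F)F` and the alcohol `CC(C)[C@@H](C)O`.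

Where does the saddle point of this step come from? The saddle point and the minima on both sides were optimised at B3LYP-D3(BJ)/def2-SVP. The three other levels are single points on those geometries. That leaves open questions. How high is the barrier at each level? How far does the number differ from one level to another? What does the reaction energy come to at each level? The setting, unless another is named: electronic energy, B3LYP-D3(BJ)/def2-SVP, the gas phase, with a barrier measured from the separated molecules.

What does each change of level do to the barrier? For the first single-point level, from B3LYP-D3(BJ)/def2-SVP to M06-2X/6-31G(d)//B3LYP-D3(BJ)/def2-SVP the barrier, counted from the separated molecules, rises by 6.6 kcal/mol; both barriers are in electronic energy in the gas phase. The second single-point level brings its own shift: from B3LYP-D3(BJ)/def2-SVP to PBE0-D3(BJ)/def2-TZVP//B3LYP-D3(BJ)/def2-SVP the barrier, counted from the separated molecules, rises by 2.6 kcal/mol; both barriers are in electronic energy in the gas phase. The third single-point level completes the set: from B3LYP-D3(BJ)/def2-SVP to ωB97X-D/6-311+G(d,p)//B3LYP-D3(BJ)/def2-SVP the barrier, counted from the separated molecules, rises by 8.0 kcal/mol; both barriers are in electronic energy in the gas phase.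

With the shifts told, what are the barriers themselves, in the same order of levels? The calculation places the saddle point at a 24.5 kcal/mol barrier at B3LYP-D3(BJ)/def2-SVP in the gas phase, in electronic energy, above the separated molecules. Next comes a 31.1 kcal/mol barrier at M06-2X/6-31G(d)//B3LYP-D3(BJ)/def2-SVP in the gas phase, in electronic energy, above the separated molecules. Then comes a 27.1 kcal/mol barrier at PBE0-D3(BJ)/def2-TZVP//B3LYP-D3(BJ)/def2-SVP in the gas phase, in electronic energy, above the separated molecules. The set closes with a 32.5 kcal/mol barrier at ωB97X-D/6-311+G(d,p)//B3LYP-D3(BJ)/def2-SVP in the gas phase, in electronic energy, above the separated molecules.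

One question remains: how do the two sides of the drawn reaction stand to each other, the alcohol and ketone on the left, the aldehyde and alcohol on the right? The optimised minima carry a 12.7 kcal/mol reaction energy at B3LYP-D3(BJ)/def2-SVP in the gas phase, in electronic energy, between the separate, relaxed molecules of the two sides. Next in the order stands a 13.0 kcal/mol reaction energy at M06-2X/6-31G(d)//B3LYP-D3(BJ)/def2-SVP in the gas phase, in electronic energy, between the separate, relaxed molecules of the two sides. Then comes a 13.4 kcal/mol reaction energy at PBE0-D3(BJ)/def2-TZVP//B3LYP-D3(BJ)/def2-SVP in the gas phase, in electronic energy, between the separate, relaxed molecules of the two sides. The last of the four is a 13.1 kcal/mol reaction energy at ωB97X-D/6-311+G(d,p)//B3LYP-D3(BJ)/def2-SVP in the gas phase, in electronic energy, between the separate, relaxed molecules of the two sides.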